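By the labels of this scheme, `CO/[CH:5]=[CH:9]/[CH:6]=[CH2:7].C[N:3]=[O:8]>>CO[C@@H:5]1[CH:9]=[CH:6][CH2:7][O:8][N:3]1C`, the bonds to make are C5-N3 and C7-O8. The step drawn here, read from left to right, is a hetero-Diels-Alder reaction of a diene with a heterodienophile. The diene is `[CH2:7]=[CH:6]/[CH:9]=[CH:5]/OC`, a chain of four carbons running C5, C9, C6, C7, with double bonds at C5-C9 and C6-C7 and a single bond at C9-C6. The methoxy group stands on C5, one end of the chain, and lies trans to C6 across the C5-C9 double bond as drawn. C5 also carries one hydrogen. C7, the other end, is a plain methylene with no substituent. The inner carbons, C9 and C6, carry one hydrogen each. The heterodienophile is `C[N:3]=[O:8]`, nitrosomethane: N3 carries a methyl group and is double-bonded to O8, a terminal atom. The pairing of ends as drawn puts the methoxy-bearing C5 on the nitrogen N3 and the methylene C7 on the oxygen O8. At the saddle point the reacting atoms form a ring of six atoms, in the exo arrangement. C5-C9 drops to a single bond, C6-C7 drops to a single bond, N3-O8 drops to a single bond, and C9-C6 rises to a double bond. The product, `CO[C@@H:5]1[CH:9]=[CH:6][CH2:7][O:8][N:3]1C`, is a six-membered ring with its oxygen and nitrogen side by side and its one double bond between C9 and C6. C5 is now a drawn stereocentre bearing methoxy, hydrogen and N3, while N3 keeps its methyl group and C7 is a methylene on O8. Electronic energies in the gas phase, barriers from the separated molecules; both levels on geometries from B3LYP-D3(BJ)/def2-SVP. 20.9 kcal/mol at M06-2X/def2-TZVP, 21.3 kcal/mol at ωB97M-V/def2-TZVP: this step's barrier moves by +0.4 kcal/mol between the two. In its class, 638 steps computed alike, the same change comes to -0.2 kcal/mol in the median and to between -1.2 kcal/mol and +0.8 kcal/mol in eight of ten: this step lies inside that span. Between M06-2X/def2-TZVP and ωB97M-V/def2-TZVP the class's median move is small, -0.2 kcal/mol: on a next step of this class computed alike it is the allowance that counts: 1.0 kcal/mol around the barrier at M06-2X/def2-TZVP with the median added, as in eight of ten or more of these steps. Held against this step: the sum, 20.7 kcal/mol, lies 0.6 kcal/mol from the barrier at ωB97M-V/def2-TZVP, 21.3 kcal/mol: inside the allowance.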